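`C[C@@:7]12[C@@H](C(F)(F)C(F)(F)F)C[C@@H:9]([CH:3]=[N:4]1)[N:1]=[N:2]2`

Student: How does the reaction of this bridged ring compound run, bond by bond, and how high is its barrier?

Tutor: Let us start with what the drawing tells us. C7 carries a methyl group and is bonded to N2 and N4. Its neighbour in the ring is a carbon bearing the pentafluoroethyl group. C9 carries a hydrogen and is bonded to N1, to a methylene carbon and to C3. C3 is double bonded to N4, and N1 is double bonded to N2. Here is the reaction as drawn: `C[C@@:7]12[C@@H](C(F)(F)C(F)(F)F)C[C@@H:9]([CH:3]=[N:4]1)[N:1]=[N:2]2>>C[C:7]1=[N:4][CH:3]=[CH:9]C[C@@H]1C(F)(F)C(F)(F)F.[N:1]#[N:2]`. As drawn, from left to right, this step is a retro-Diels-Alder loss of dinitrogen from the bicyclic adduct of an azine and an alkene. Two bonds must break, C7-N2 and N1-C9. N1 and N2 leave as dinitrogen, and the remaining ring keeps C7, N4, C3 and C9. On the product side, C7 is drawn double bonded to N4, C9 double bonded to C3, and C3 single bonded to N4.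

The forecaster reasoned that stretching N1-C9 should build a radical-like center spread over C9 and N4. The forecaster mistakenly held that a developing center on C7 would have no such conjugative relief, overlooking that it too would be conjugated with the C3-N4 double bond. So the forecaster expected N1-C9 to stretch first, with C7-N2 following. The forecaster pictured a path that would pass through two distinguishable phases of bond cleavage. The forecaster reasoned that the new triple bond and the gain in conjugation should make the step strongly exothermic. The forecaster inferred that the transition state should therefore be central. The forecaster thought that conjugation developing in the ring should lower the barrier.

Now we follow the path from the reactant end, with the calculation in hand. The level is B3LYP-D3(BJ)/def2-SVP in the gas phase and the energies are given in electronic energy, unless something else is named; a barrier is counted from the minimum at the reactant end of the path. Bond orders are Wiberg bond orders in the IAO basis and charges are IAO charges. Where does the transition state lie? The transition state comes at 25% of the stretch of the path in which the bonds change. Watch C7-N2 and N1-C9 here: 25% into the stretch of the path in which the bonds change, the electronic energy at B3LYP-D3(BJ)/def2-SVP in the gas phase stands at 6.1 kcal/mol above the minimum at the reactant end of the path; C7-N2 is 1.83 Å long (bond order 0.56), N1-C9 is 1.81 Å long (0.59). As for its position, the blind forecast that the transition state would be central does not hold: judged by how far the bond changes have come at the transition state, 37% on average (under 40% early, over 60% late), the transition state is early; the per cent of the stretch says where it lies on the way, which is another measure.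

How high is the climb to it? The calculation gives a barrier in electronic energy above the minimum at the reactant end of the path at ωB97M-V/def2-TZVP//B3LYP-D3(BJ)/def2-SVP in the gas phase that comes to 9.5 kcal/mol. On the path itself there stands a barrier in electronic energy above the minimum at the reactant end of the path at B3LYP-D3(BJ)/def2-SVP in the gas phase that comes to 6.1 kcal/mol. The blind forecast of 28.0 kcal/mol for the barrier in electronic energy above the minimum at the reactant end of the path at B3LYP-D3(BJ)/def2-SVP in the gas phase lies 21.9 kcal/mol over the calculated value.

Do C7-N2 and N1-C9 change one after the other? The blind forecast that N1-C9 would change before C7-N2 along the path does not hold: along the path C7-N2 and N1-C9 change together. In numbers, C7-N2 reaches half of its change at 33% of the stretch of the path in which the bonds change, and N1-C9 reaches half of its change at 34% of that stretch. The shape of the whole path comes next: the blind forecast that the path would run in two stages does not hold: along the path the bonds change in one stage.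

Now return to C7-N2 and N1-C9: 100% into the stretch of the path in which the bonds change, the electronic energy at B3LYP-D3(BJ)/def2-SVP in the gas phase stands at 24.1 kcal/mol below the minimum at the reactant end of the path; C7-N2 is 2.46 Å long (bond order 0.05), N1-C9 is 2.57 Å long (0.05). The point at 100% of that stretch is not the path's end: its energy stands 11.8 kcal/mol above the minimum at the product end of the path. Overall the step has a -35.9 kcal/mol reaction energy in electronic energy between the minima at the two ends of the path at B3LYP-D3(BJ)/def2-SVP in the gas phase.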